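Read the drawing from the groups outward: `Cc1ccc([C:6]2=[CH:2][CH2:4]C[CH2:3]2)cc1>>Cc1ccc([C:6]2=[CH:3]C[CH:4]=[CH:2]2)cc1.[H][H]`. The reactant, `Cc1ccc([C:6]2=[CH:2][CH2:4]C[CH2:3]2)cc1`, is a ring of five carbons with one double bond, and that double bond is C2-C6. C6 carries the one substituent on the ring, a phenyl group with a methyl group at the position opposite its point of attachment. C2 carries a single hydrogen and no other group. C3 is bonded to C6, and C4 is bonded to C2. Each of these two atoms is a ring methylene, with two hydrogens and no other group. The fifth ring atom is a further methylene, unlabelled, and it stands between C3 and C4. The aryl group therefore stands on the alkene carbon next to C3, while the neighbour of C4 is C2, the alkene carbon with the hydrogen. On the other side of the arrow are `Cc1ccc(C2=CCC=C2)cc1`, a ring of five carbons with two double bonds and the same aryl group, and `[H][H]`, dihydrogen.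

As drawn, from left to right, this step is a loss of dihydrogen from a five-membered ring (a 1,4-elimination across the ring).

The two hydrogens that leave are H3 on C3 and H4 on C4. H4-H3 forms, and it is the one new bond in the drawing. H4-C4 breaks and C3-H3 breaks, so two carbon-hydrogen bonds are lost from the ring, one at each methylene carbon. Each of those carbons keeps its other hydrogen. The three remaining changes lie in the carbon skeleton, and no atom leaves it. C4-C2 rises to a double bond. C6-C3 rises to a double bond. C2-C6 drops to a single bond, and it now links the two double bonds of the product. The aryl group stays on C6, and C6 is now one end of the double bond to C3. The unlabelled methylene keeps both of its hydrogens and stands between C3 and C4 on both sides of the arrow. No ring opens or closes in the drawing, and the aryl ring and its methyl group are drawn unchanged.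

A bond's progress is the share made of its change in Wiberg bond order from end to end of the path; the energies, electronic, in the gas phase, at B3LYP-D3(BJ)/def2-SVP, count from the minimum at the reactant end of the path. 61.0 kcal/mol up to the saddle point, +31.9 kcal/mol from end to end of the path. The saddle point in numbers: H4-H3 0.99 Å (bond order 0.49), H4-C4 1.59 Å (bond order 0.39) and C3-H3 1.56 Å (bond order 0.40). At the saddle point the three forming and breaking bonds have come 55% of their way on the mean; its class, 128 steps computed alike, has a median of 47%, with eight of ten from 45% to 55%: this step lies at the upper edge of that span, within a point of its end. Halved at the median of their reaction energies, +10.1 kcal/mol, these steps show a median of 45% at the saddle points of the less uphill half and of 48% in the other half: in this class the bonds have come less far at the saddle points of the less uphill steps; this step is of the more uphill half. Three classes, computed alike and ordered by their median reaction energies, each with that median and, behind it, the median of how far the bonds have come at its saddle points: 222 steps of the kind a diimide reduction of an alkene: -71.4 kcal/mol, 21%; 142 steps of the kind a loss of carbon dioxide from a beta-lactone ([2+2] cycloreversion to an alkene): -14.7 kcal/mol, 59%; this step's own class, 128 steps: +10.1 kcal/mol, 47%. In this step's class the bonds have come within 8 points of the class's median in eight of ten or more of the steps: so much to allow for on a next step of the class; less far the less uphill that next step is.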